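`O=[N+]([O-])/[CH:4]=[CH:8]/[CH:9]=[CH2:7].c1cncc(C[CH:3]=[O:2])c1`

What does a nitro group on C4 do to the ring closure between this diene and the aldehyde?

Begin with the bonds that have to be made: C7-C3 and C4-O2, drawn here for the nitro member in `O=[N+]([O-])/[CH:4]=[CH:8]/[CH:9]=[CH2:7].c1cncc(C[CH:3]=[O:2])c1>>O=[N+]([O-])[C@H:4]1[CH:8]=[CH:9][CH2:7][C@H:3](Cc2cccnc2)[O:2]1`. Those two bonds form. C3-O2, C7-C9 and C8-C4 each drop to a single bond, while C9-C8 rises to a double bond. Walk round the product and you meet six ring atoms: C4, C8, C9, C7, C3 and O2.

Now the change. The nitro member starts from the diene `[CH2:7]=[CH:9]/[CH:8]=[CH:4]/[N+](=O)[O-]`, the hydrogen member from the diene `[CH2:7]=[CH:9][CH:8]=[CH2:4]`, and the aldehyde `[O:2]=[CH:3]Cc1cccnc1` is common to both. The one difference sits on C4, and C4 is itself a reacting atom: it gains the new bond to O2. In the hydrogen member that carbon carries a plain hydrogen, in the nitro member a nitro group.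

Two questions open up. How high is the barrier in each member? And what does the transition state look like at each new bond, the one on the carbon with the group and the one at the other end of the diene?

One convention covers the energies: what follows is electronic energy at ωB97M-V/def2-TZVP on geometries from B3LYP-D3(BJ)/def2-SVP in the gas phase, with each barrier counted from the separated molecules, wherever nothing else is named. In the calculation, going from the hydrogen member to the nitro member raises the barrier in electronic energy above the separated molecules at ωB97M-V/def2-TZVP//B3LYP-D3(BJ)/def2-SVP in the gas phase by 4.4 kcal/mol, from 24.5 kcal/mol to 28.9 kcal/mol.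

Now the transition states. In each member the reacting atoms form a ring of six atoms, and the shape is exo. The bond orders are of Wiberg's kind, in the IAO basis, at B3LYP-D3(BJ)/def2-SVP. Start with C4-O2, the bond on the carbon that carries the group. How long is it in each member? The hydrogen member has lengths of 2.05 Å for C7-C3 and 2.05 Å for C4-O2 at the transition state of the hydrogen member, and the nitro member has lengths of 2.07 Å for C7-C3 and 1.96 Å for C4-O2 at the transition state of the nitro member. Set against each other, C4-O2 at the transition state of the hydrogen member, 2.05 Å, is longer than that bond at the transition state of the nitro member, 1.96 Å. Turn then to C7-C3, and to how far each new bond has come: the two members are about the same in the C7-C3 distance, the share of its change in bond order that C7-C3 has made and the share of its change in bond order that C4-O2 has made, all at the transition state. For the place of the saddle point on the path, the transition state is central in both members.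

Where does the step end? The reaction energy in electronic energy between the separate, relaxed molecules of the two sides at ωB97M-V/def2-TZVP//B3LYP-D3(BJ)/def2-SVP in the gas phase for the nitro member, -33.0 kcal/mol, is lower than that for the hydrogen member, -28.8 kcal/mol.

And the C4-O2 distance at the transition state, does it go along with the barrier?

In this pair the lower barrier in electronic energy above the separated molecules at ωB97M-V/def2-TZVP//B3LYP-D3(BJ)/def2-SVP in the gas phase goes with the longer C4-O2 distance at the transition state.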